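`CCOc1ccc2c(c1)c(-c1ccc[nH]c1=O)c([C:8](=O)[O-:4])n2Cc1ccc(F)cc1F.[CH3:2][Br:5]`

We have two bonds on the board, O4-C2, which forms, and C2-Br5, which breaks, in the step `CCOc1ccc2c(c1)c(-c1ccc[nH]c1=O)c([C:8](=O)[O-:4])n2Cc1ccc(F)cc1F.[CH3:2][Br:5]>>CCOc1ccc2c(c1)c(-c1ccc[nH]c1=O)c([C:8](=O)[O:4][CH3:2])n2Cc1ccc(F)cc1F.[Br-:5]`. The step drawn here, read from left to right, is a displacement of halide from an alkyl halide by a carboxylate. Let us read the left side slowly. C8 is the carboxylate carbon, and O4 is the oxygen that bears the negative charge as drawn. C2 is a methyl carbon, and Br5 is the one atom on it that is heavier than hydrogen. On the right, O4 carries C2 as a methyl group, which makes an ester group at C8, and Br5 stands alone as bromide with the negative charge on it. Each side carries one negative charge, and the rest of the substrate is drawn the same on both sides.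

So what is open? How high is the saddle point between these two pictures? And when a colleague quotes "the barrier" for this one saddle point, which number is meant, and how far apart do the kinds of energy stand?

For the whiteboard, unless something else is named, an energy here is an electronic energy from OrbMol v2 in the gas phase and a barrier is counted from the separated molecules. In place of DFT stands OrbMol v2, a neural network potential whose teacher was ωB97M-V/def2-TZVPD; only one starting conformer was followed. Bare electronic energy is the first rung of our ladder, and here the step has a barrier of 6.4 kcal/mol in electronic energy. Now we climb to the next rung on the board. Going from electronic energy to free energy (low modes after Grimme, 1 atm) raises the barrier by 11.9 kcal/mol. That places the step at a barrier of 18.3 kcal/mol in free energy (low modes after Grimme, 1 atm).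

One more choice remains on the board. The standard state of a free energy for dissolved species is the fixed concentration, shared by every species, to which the quoted value refers. Going from electronic energy to free energy (low modes after Grimme, 1 M) raises the barrier by 10.0 kcal/mol. With this choice we write a barrier of 16.4 kcal/mol in free energy (low modes after Grimme, 1 M).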